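We start at the board with the step as drawn: `CS(=O)(=O)/[CH:1]=[CH:3]/[CH:4]=[CH2:8].c1coc(C[CH:7]=[O:9])c1>>CS(=O)(=O)[C@H:1]1[CH:3]=[CH:4][CH2:8][O:9][C@H:7]1Cc1ccco1`. C1 carries the methylsulfonyl group, and C8 is a methylene end. C7 is the aldehyde carbon, double-bonded to O9, and a methylene next to it links the furan ring. C1-C7 forms and C8-O9 forms, so a ring of six closes through C1, C3, C4, C8, O9 and C7. C3-C4 rises to a double bond, while C1-C3, C4-C8 and C7-O9 drop to single bonds.

As drawn, from left to right, this step is a hetero-Diels-Alder reaction of a diene with a heterodienophile.

The forecaster reasoned that the methylsulfonyl group would pull density out of the diene and leave it a weak donor. It thought that the aldehyde carbonyl would be electron-poor too. The forecaster judged that neither frontier pairing should be favourable with no acid to activate the carbonyl. It expected a barrier above that of an ordinary all-carbon cycloaddition. The forecaster reasoned that two pi bonds would be traded for two sigma bonds, and that the carbon-oxygen pi bond would be a strong one to give up. It expected the new ring to cost conjugation with the sulfonyl group, so the reaction should run downhill but less so than an all-carbon one.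

Let us settle our terms. The level is ωB97M-V/def2-TZVP//B3LYP-D3(BJ)/def2-SVP in the gas phase, the energies are given in electronic energy and a barrier is counted from the separated molecules, unless something else is named. The transition state is endo, and the reacting atoms form a ring of six atoms. The calculation arrives at a barrier that comes to 21.4 kcal/mol above the separated molecules, in electronic energy at ωB97M-V/def2-TZVP//B3LYP-D3(BJ)/def2-SVP in the gas phase. Concerning the height of the climb, the blind forecast of 31.0 kcal/mol for the barrier in electronic energy above the separated molecules at ωB97M-V/def2-TZVP//B3LYP-D3(BJ)/def2-SVP in the gas phase lies 9.6 kcal/mol over the calculated value.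

Now we walk through the kinds of energy. Zero-point energy is the vibrational energy that a molecule keeps even in its lowest state. With that term in, we stand at a barrier that comes to 23.9 kcal/mol above the separated molecules, in electronic energy with zero-point energy at ωB97M-V/def2-TZVP//B3LYP-D3(BJ)/def2-SVP in the gas phase. Enthalpy brings a barrier that comes to 22.8 kcal/mol above the separated molecules, in enthalpy at ωB97M-V/def2-TZVP//B3LYP-D3(BJ)/def2-SVP in the gas phase. Free energy comes next on the board, with a barrier that comes to 38.7 kcal/mol above the separated molecules, in free energy (harmonic, 1 atm) at ωB97M-V/def2-TZVP//B3LYP-D3(BJ)/def2-SVP in the gas phase. The standard state is our next dial, and it yields a barrier that comes to 36.8 kcal/mol above the separated molecules, in free energy (harmonic, 1 M) at ωB97M-V/def2-TZVP//B3LYP-D3(BJ)/def2-SVP in the gas phase. A separate treatment of the low modes yields a barrier that comes to 37.3 kcal/mol above the separated molecules, in free energy (low modes after Grimme, 1 M) at ωB97M-V/def2-TZVP//B3LYP-D3(BJ)/def2-SVP in the gas phase.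

Next we hold the structures and vary the functional. Keeping the structures of the saddle point and of the minima on both sides as B3LYP-D3(BJ)/def2-SVP gave them, the barrier in electronic energy above the separated molecules in the gas phase is 13.0 kcal/mol at B3LYP-D3(BJ)/def2-SVP, 21.4 kcal/mol at M06-2X/def2-TZVP, 11.5 kcal/mol at PBE0-D3(BJ)/def2-SVP, 23.8 kcal/mol at ωB97X-D/def2-TZVP and 21.4 kcal/mol at ωB97M-V/def2-TZVP.

Continuum solvent goes on the board at the end. The barrier, counted from the separated molecules, rises by 2.8 kcal/mol on the way from the gas phase into a conductor-like polarizable continuum model of acetonitrile, at B3LYP-D3(BJ)/def2-SVP, in electronic energy.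

Where does the step lead? We find a reaction energy of -15.4 kcal/mol between the minima at the two ends of the path, in electronic energy at ωB97M-V/def2-TZVP//B3LYP-D3(BJ)/def2-SVP in the gas phase. We note as well a reaction energy of -30.5 kcal/mol between the separate, relaxed molecules of the two sides, in electronic energy at ωB97M-V/def2-TZVP//B3LYP-D3(BJ)/def2-SVP in the gas phase. The blind forecast of -17.0 kcal/mol for the reaction energy in electronic energy between the separate, relaxed molecules of the two sides at ωB97M-V/def2-TZVP//B3LYP-D3(BJ)/def2-SVP in the gas phase lies 13.5 kcal/mol over the calculated value.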